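`CN(C)C(=O)[CH:5]=[N+:2]=[N-:1].C[C:6]#[C:3]C(F)F`

Notes for later, on this one step. C5 is the carbon end of the diazo group and carries the dimethylamide group and one hydrogen. N2 sits next to it, and N1 is the far nitrogen end. On the alkyne, C3 carries the difluoromethyl group and C6 carries the methyl group. As drawn: `CN(C)C(=O)[CH:5]=[N+:2]=[N-:1].C[C:6]#[C:3]C(F)F>>CN(C)C(=O)[C@@H:5]1[N:2]=[N:1][C:6](C)=[C:3]1C(F)F`

As drawn, from left to right, this step is a 1,3-dipolar cycloaddition of a diazo compound to an alkyne.

Two bonds form, C5-C3 and N1-C6, and these close a ring of five atoms in the product. C5-N2 drops to a single bond. C3-C6 is drawn triple on the left and double on the right.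

What could one say from the drawing alone? The forecaster reasoned that the dimethylamide group should stabilise the diazo compound and slow its reaction. It reasoned that an internal alkyne would need a higher barrier than a terminal or strongly activated one. The forecaster reasoned that two new sigma bonds would replace one carbon-carbon pi bond and the diazo pi system. It expected the step to release energy, though less than a triazole or pyrazole would.

Now for the height of the climb. The setting, unless another is named: electronic energy, ωB97M-V/def2-TZVP//B3LYP-D3(BJ)/def2-SVP, the gas phase, with a barrier measured from the complex of the two partners. The calculation arrives at a barrier of 23.6 kcal/mol at ωB97M-V/def2-TZVP//B3LYP-D3(BJ)/def2-SVP in the gas phase, in electronic energy, above the complex of the two partners. The blind forecast of 22.0 kcal/mol for the barrier in electronic energy above the complex of the two partners at ωB97M-V/def2-TZVP//B3LYP-D3(BJ)/def2-SVP in the gas phase was 1.6 kcal/mol too low, which counts as a hit.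

Next, the kinds of energy. Zero-point energy is the vibrational energy that a molecule keeps even in its lowest state. Including it brings a barrier of 23.8 kcal/mol at ωB97M-V/def2-TZVP//B3LYP-D3(BJ)/def2-SVP in the gas phase, in electronic energy with zero-point energy, above the complex of the two partners. Enthalpy comes next, with a barrier of 22.8 kcal/mol at ωB97M-V/def2-TZVP//B3LYP-D3(BJ)/def2-SVP in the gas phase, in enthalpy, above the complex of the two partners. Free energy then gives a barrier of 25.7 kcal/mol at ωB97M-V/def2-TZVP//B3LYP-D3(BJ)/def2-SVP in the gas phase, in free energy (harmonic, 1 atm), above the complex of the two partners. Treating the low modes after Grimme yields a barrier of 24.9 kcal/mol at ωB97M-V/def2-TZVP//B3LYP-D3(BJ)/def2-SVP in the gas phase, in free energy (low modes after Grimme, 1 atm), above the complex of the two partners. For the other standard state, the harmonic treatment has a barrier of 25.7 kcal/mol at ωB97M-V/def2-TZVP//B3LYP-D3(BJ)/def2-SVP in the gas phase, in free energy (harmonic, 1 M), above the complex of the two partners. The low-mode treatment there has a barrier of 24.9 kcal/mol at ωB97M-V/def2-TZVP//B3LYP-D3(BJ)/def2-SVP in the gas phase, in free energy (low modes after Grimme, 1 M), above the complex of the two partners.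

Then the level of theory. Keeping the structures of the saddle point and of the minima on both sides as B3LYP-D3(BJ)/def2-SVP gave them, the barrier in electronic energy above the complex of the two partners in the gas phase is 21.5 kcal/mol at B3LYP-D3(BJ)/def2-SVP, 20.1 kcal/mol at PBE0-D3(BJ)/def2-SVP, 24.1 kcal/mol at ωB97X-D/def2-SVP and 23.6 kcal/mol at ωB97M-V/def2-TZVP. In electronic energy in the gas phase, the change from B3LYP-D3(BJ)/def2-SVP to PBE0-D3(BJ)/def2-SVP//B3LYP-D3(BJ)/def2-SVP lowers the barrier, counted from the complex of the two partners, by 1.4 kcal/mol. In the other direction, in electronic energy in the gas phase, the change from B3LYP-D3(BJ)/def2-SVP to ωB97X-D/def2-SVP//B3LYP-D3(BJ)/def2-SVP raises the barrier, counted from the complex of the two partners, by 2.6 kcal/mol.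

Solvent comes last. At B3LYP-D3(BJ)/def2-SVP, in electronic energy, a conductor-like polarizable continuum model of acetonitrile in place of the gas phase moves the barrier, counted from the complex of the two partners, by 0.5 kcal/mol: the two values count as about the same. Next to that, at B3LYP-D3(BJ)/def2-SVP, in electronic energy, the SMD (solvation model based on density) continuum model of acetonitrile in place of the gas phase moves the barrier, counted from the complex of the two partners, by 0.3 kcal/mol: the two values count as about the same. Turning to the second solvent, at B3LYP-D3(BJ)/def2-SVP, in electronic energy, a conductor-like polarizable continuum model of toluene in place of the gas phase moves the barrier, counted from the complex of the two partners, by 0.3 kcal/mol: the two values count as about the same. Its other model completes the set: at B3LYP-D3(BJ)/def2-SVP, in electronic energy, the SMD (solvation model based on density) continuum model of toluene in place of the gas phase moves the barrier, counted from the complex of the two partners, by 0.0 kcal/mol: the two values count as about the same.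

Last, where the step leads. The path ends with a reaction energy of -50.1 kcal/mol at ωB97M-V/def2-TZVP//B3LYP-D3(BJ)/def2-SVP in the gas phase, in electronic energy, between the minima at the two ends of the path. The geometry's own level has a reaction energy of -46.0 kcal/mol at B3LYP-D3(BJ)/def2-SVP in the gas phase, in electronic energy, between the minima at the two ends of the path. The blind forecast of -38.0 kcal/mol for the reaction energy in electronic energy between the minima at the two ends of the path at ωB97M-V/def2-TZVP//B3LYP-D3(BJ)/def2-SVP in the gas phase was 12.1 kcal/mol too high.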